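Between `C[N-:1][N+:4]#[C:6]C(F)(F)F` and `CS(=O)(=O)[C:7](C)=[CH2:3]` two new bonds have to form, one at C6 and one at N1, and their partners are the two ends of the double bond C3-C7. No bond has to be lost altogether: C3-C7 drops to a single bond, and C6-N4, drawn triple in the starting molecule, is drawn double in either product. The two ends of that double bond are distinct. C7 carries a methyl group and the methylsulfonyl group, while C3 is a methylene end. On the other molecule, N1 carries a methyl group and the formal negative charge, N4 carries the formal positive charge, and C6 carries the trifluoromethyl group.

The atoms can pair in two ways. In `C[N-:1][N+:4]#[C:6]C(F)(F)F.CS(=O)(=O)[C:7](C)=[CH2:3]>>CS(=O)(=O)[C@@:7]1(C)[N:1](C)[N:4]=[C:6](C(F)(F)F)[CH2:3]1`, C6-C3 and N1-C7 form, and the substituted carbon C7 ends up bonded to nitrogen in `CN1N=C(C(F)(F)F)C[C@@]1(C)S(C)(=O)=O`. In `C[N-:1][N+:4]#[C:6]C(F)(F)F.CS(=O)(=O)[C:7](C)=[CH2:3]>>CS(=O)(=O)[C@@:7]1(C)[C:6](C(F)(F)F)=[N:4][N:1](C)[CH2:3]1`, C6-C7 and N1-C3 form, and C7 ends up bonded to carbon in `C[N:1]1[CH2:3][C@@:7](C)(S(C)(=O)=O)[C:6](C(F)(F)F)=[N:4]1`. These two pairings go by the names substituted carbon at nitrogen path and substituted carbon at carbon path, respectively. Either way a five-membered ring closes from N1, N4, C6, C3 and C7. The sequence of the atoms differs: one ring has C7 beside N1 and C3 beside C6, and the other has C7 beside C6 and C3 beside N1.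

Three questions stay open. How far has each new bond come at each transition state? How high is each barrier? And what does each product come to, set against the molecules it is made from?

On both paths the reacting atoms form a ring of five atoms at the transition state. For the progress of the bonds, bond orders are Wiberg bond orders in the IAO basis, at B3LYP-D3(BJ)/def2-SVP. Take the substituted carbon at nitrogen path. Its optimised saddle point has 2.24 Å for C6-C3 and 2.55 Å for N1-C7 at the transition state of the substituted carbon at nitrogen path. In terms of bond order, C6-C3 stands at 25% of its change in bond order, and N1-C7 stands at 15% of its change in bond order. Turning to the substituted carbon at carbon path, the optimised structure has 2.35 Å for C6-C7 and 2.30 Å for N1-C3 at the transition state of the substituted carbon at carbon path. Here C6-C7 stands at 25% of its change in bond order, and N1-C3 stands at 27% of its change in bond order.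

Now to the heights of these two saddle points. The level is ωB97M-V/def2-TZVP//B3LYP-D3(BJ)/def2-SVP in the gas phase and the energies are given in electronic energy, unless something else is named; a barrier is counted from the separated molecules. Setting the paths side by side, going from the substituted carbon at nitrogen path to the substituted carbon at carbon path raises the barrier in electronic energy above the separated molecules at ωB97M-V/def2-TZVP//B3LYP-D3(BJ)/def2-SVP in the gas phase by 2.3 kcal/mol, from 0.4 kcal/mol to 2.7 kcal/mol. As a verdict on these computed barriers, the substituted carbon at nitrogen path is favoured over the substituted carbon at carbon path, of the paths computed.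

What sets the two transition states apart? One question concerns where each saddle point stands along its path. In the calculation, the transition state is early in both paths. Another concerns the balance between the two new bonds on the second of the paths, where the pairing pits C6-C7 against N1-C3. The computed structure answers plainly: N1-C3 and C6-C7 are about equally far along at the transition state of the substituted carbon at carbon path.

The products come next, each relaxed on its own. The reaction energy in electronic energy between the separate, relaxed molecules of the two sides at ωB97M-V/def2-TZVP//B3LYP-D3(BJ)/def2-SVP in the gas phase on the substituted carbon at nitrogen path, -75.6 kcal/mol, is lower than that on the substituted carbon at carbon path, -70.3 kcal/mol.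

A second look at the same two saddle points comes from the level used for the geometries, and the reader can set its figures beside the gap given above. The barrier in electronic energy above the separated molecules at B3LYP-D3(BJ)/def2-SVP in the gas phase on the substituted carbon at nitrogen path, -7.2 kcal/mol, is lower than that on the substituted carbon at carbon path, -4.4 kcal/mol.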